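I begin with what is drawn: `O[C@H](CCCCC)C#CC#C[C@H]([OH:1])CCCCC.C1CCCN1c1cc[n+:4]([C:8](C(C)C)=O)cc1.[O-:3]C(C(C)C)=O>>O=[C:8]([O:1][C@@H](C#CC#C[C@H](O)CCCCC)CCCCC)C(C)C.CC(C([OH:3])=O)C.c1[n:4]ccc(N2CCCC2)c1`. The substrate carries two hydroxyl groups, one on each side of a diyne. O1 is one of those oxygens, and it carries H1. C8 is a carbonyl carbon bonded to N4, the ring nitrogen of the isobutyryl pyrrolidinopyridinium. N4 bears the plus charge. A pyrrolidine ring stands on the pyridine ring, opposite N4. O3 is the isobutyrate oxygen with the minus charge. O1-C8 forms. H1-O3 forms. C8-N4 breaks. O1-H1 breaks.

The drawing shows an acyl transfer from an acyl pyridinium ion to an alcohol, with a carboxylate taking the proton.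

I turn now to a blind forecast. The forecaster had the drawings, the bonds that change, the method and the questions, but no number. The forecaster reasoned that charge would be neutralised and not created, since the proton should move to the carboxylate as the oxygen attacks. It thought this would keep the barrier down. The forecaster judged the isobutyryl pyrrolidinopyridinium a very strong acylating agent. The pyrrolidino group should weaken it only somewhat. The forecaster expected the alcohol to act as a nearly alkoxide-like nucleophile at the saddle point. The branched isobutyryl group should hinder approach to C8. The secondary propargylic alcohol should be a little less nucleophilic. Loss of ion-pair attraction should cost energy as the reactants reorganise.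

The forecaster pictured C8 pyramidalising at the saddle point. It reasoned that the pyridine would be an excellent leaving group. The forecaster thought C8-N4 long and weak in the reactant. It expected that bond to stretch moderately at the transition state. The forecaster expected O1 to sit close to C8 at the transition state. It expected H1 to be largely handed over to O3.

A neural network potential named OrbMol v2 provided structures and energies. The potential imitates ωB97M-V/def2-TZVPD. A small network taught on like steps at the potential's target DFT level adjusted the electronic energies and left the geometries unchanged. Numbers mean gas-phase electronic energy, measured from the starting minimum; at the start of the path the molecules form one complex.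

How high is the step? The computation finds a barrier of 6.5 kcal/mol. The blind forecast of 12.0 kcal/mol for the barrier lay 5.5 kcal/mol too high. For the whole step I note a -18.9 kcal/mol reaction energy, between the minima at either end, the products staying together as one complex. The start is one located arrangement of the partners, in one conformer, which need not be the lowest.

Now the proton. I begin with O1-H1 at 1.00 Å at the start of the path. Next comes an O1-H1 distance of 1.19 Å in the transition structure, beside an H1-O3 distance of 1.22 Å at the transition state. On the other side I read an H1-O3 distance of 1.01 Å at the path's product end. The bond orders are Wiberg values, computed with GFN2-xTB. For the proton I record O1-H1 with a bond order of 0.43 at the transition state, beside H1-O3 with a bond order of 0.40. By both distance and bond order, H1 is less fully handed over to O3 than the forecaster expected.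

Now the nitrogen. I begin with C8-N4 measuring 1.46 Å at the path's start. Next comes a C8-N4 distance of 1.52 Å at the saddle. The guess of 1.68 Å for C8-N4 proved 0.16 Å too long. I also record C8-N4 with a bond order of 0.83.

Last, O1 and C8. I read an O1-C8 distance of 1.34 Å at the product end of the path. Then I take O1-C8 with a bond order of 0.33 in the transition structure, beside O1-C8 measuring 1.95 Å at the saddle. The forecast of 1.75 Å for O1-C8 was 0.20 Å too short. The electronic energies contain no zero-point energy, while a hydrogen moves in this step. A hydrogen bond that is not drawn joins the former H1 to N4 at the end. At the end of this path the pyridine has left the carbon; a shallow tetrahedral adduct on the way is not ruled out at the reference level.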